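`C/[C:8](O)=[C:7](/N)[C:3](=[O:4])[NH2:6]`

Four atoms carry this step: N6, C3, C7 and C8, which form a ring of four reacting atoms at the saddle point. What has to be known before any number is asked for? The structures come ahead of everything else. The reactant is `C/[C:8](O)=[C:7](/N)[C:3](=[O:4])[NH2:6]`. In it the amide nitrogen N6 is attached to the carbonyl carbon C3, C3 is attached to C7, and C7 is drawn with a double bond to C8, the carbon that bears the methyl and the hydroxyl group. The product is `C[C:8](O)([C:7](N)=[C:3]=[O:4])[NH2:6]`. There N6 is attached to C8. Reading one drawing against the other, C8-N6 forms and C3-N6 breaks. C7-C8 drops to a single bond, and C3-C7 rises to a double bond. O4 stays on C3 throughout. The amino group thus travels from one end of a three-carbon chain to the other, and what it leaves is a carbon joined by double bonds to both C7 and O4.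

How high is the pass between these two minima, and what does a figure for it refer to? A convention must be fixed before the question can be answered: unless something else is named, an energy here is an electronic energy at B3LYP-D3(BJ)/def2-SVP in the gas phase, and a barrier is counted from the minimum at the reactant end of the path. The saddle point and the minima on both sides were located at B3LYP-D3(BJ)/def2-SVP, and the other levels are single points on those geometries.

How much does the height of the pass depend on the level chosen? The calculation gives all three values side by side: on the geometries optimised at B3LYP-D3(BJ)/def2-SVP, the saddle point's and those of the minima on both sides, the barrier in electronic energy above the minimum at the reactant end of the path in the gas phase comes to 53.5 kcal/mol at B3LYP-D3(BJ)/def2-SVP, 53.6 kcal/mol at M06-2X/def2-TZVP and 52.2 kcal/mol at ωB97M-V/def2-TZVP. What is the shift for each level against the geometry's own? Taking them one after another, set against B3LYP-D3(BJ)/def2-SVP, M06-2X/def2-TZVP//B3LYP-D3(BJ)/def2-SVP moves the barrier, counted from the minimum at the reactant end of the path, by 0.1 kcal/mol, which counts as about the same, both in electronic energy in the gas phase. For the remaining level, set against B3LYP-D3(BJ)/def2-SVP, ωB97M-V/def2-TZVP//B3LYP-D3(BJ)/def2-SVP lowers the barrier, counted from the minimum at the reactant end of the path, by 1.3 kcal/mol, both in electronic energy in the gas phase.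

And where does the product minimum lie? At the geometry's own level the calculation gives a reaction energy in electronic energy between the minima at the two ends of the path at B3LYP-D3(BJ)/def2-SVP in the gas phase that comes to 33.1 kcal/mol. The next level yields a reaction energy in electronic energy between the minima at the two ends of the path at M06-2X/def2-TZVP//B3LYP-D3(BJ)/def2-SVP in the gas phase that comes to 29.0 kcal/mol. The third level yields a reaction energy in electronic energy between the minima at the two ends of the path at ωB97M-V/def2-TZVP//B3LYP-D3(BJ)/def2-SVP in the gas phase that comes to 28.9 kcal/mol.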